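Which bonds change in the step `C[C:5](=[O:9])[C@H:1](c1cccnc1)[SiH:6](C)C>>C/[C:5]([O:9][SiH:6](C)C)=[CH:1]/c1cccnc1`, where on the path does the transition state lie, and how high is the barrier?

C1 carries the pyridine ring, one hydrogen and the dimethylsilyl group through Si6, and its neighbour C5 carries a methyl group and the carbonyl oxygen O9. On the right of the arrow Si6 sits on O9, while C1 keeps the ring and C5 keeps the methyl group. Si6-O9 forms and Si6-C1 breaks. C5-O9 drops to a single bond and C1-C5 rises to a double bond. The step drawn here, read from left to right, is a 1,3-shift of a silyl group from carbon to oxygen.

From these structures one would expect the affinity of silicon for oxygen to put the product lower in energy. The transition state should then resemble the reactant, so it would be early on the path. The forecaster pictured a hypervalent silicon atom at the transition state, with the old and the new bond to it both partly present. It concluded that the step should run in one stage. The forecaster reasoned that oxygen would be a better donor toward silicon than C1 would be a leaving group. It expected Si6-O9 to change before Si6-C1 along the path. The forecaster argued that the pyridine ring should stabilise the negative charge on C1 as silicon departs, and that this should lower the barrier. It guessed a figure for the barrier from these points.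

Now to the calculation. The level is B3LYP-D3(BJ)/def2-SVP in the gas phase and the energies are given in electronic energy, unless something else is named; a barrier is counted from the minimum at the reactant end of the path. Bond orders are Wiberg bond orders in the IAO basis and charges are IAO charges.

In the calculation, for Si6 and its contacts to O9 and C1, 2% into the stretch of the path in which the bonds change, the electronic energy at B3LYP-D3(BJ)/def2-SVP in the gas phase stands at 13.1 kcal/mol above the minimum at the reactant end of the path; Si6-O9 is 2.52 Å long (bond order 0.07), Si6-C1 is 1.97 Å long (0.74). On the computed path, again at Si6, 50% into that stretch the energy stands at 33.7 kcal/mol; Si6-O9 is 2.04 Å long (bond order 0.35), Si6-C1 is 2.32 Å long (0.38). At 50% of that stretch the path is not yet at its end: the energy there lies 45.3 kcal/mol above the minimum at the product end of the path. The calculation gives a -11.6 kcal/mol reaction energy in electronic energy between the minima at the two ends of the path at B3LYP-D3(BJ)/def2-SVP in the gas phase.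

Where does the transition state lie? The transition state comes at 53% of the stretch of the path in which the bonds change. The blind forecast that the transition state would be early does not hold: the two forming and breaking bonds have made 54% of their change in bond order at the transition state, on average: by that measure (under 40% early, over 60% late) it is central; where it lies on the way, in per cent of the stretch, is another measure.

How high is the climb? It comes out as a 31.2 kcal/mol barrier in electronic energy above the minimum at the reactant end of the path at ωB97M-V/def2-TZVP//B3LYP-D3(BJ)/def2-SVP in the gas phase. Beside it stands a 33.8 kcal/mol barrier in electronic energy above the minimum at the reactant end of the path at B3LYP-D3(BJ)/def2-SVP in the gas phase. The blind forecast of 30.0 kcal/mol for the barrier in electronic energy above the minimum at the reactant end of the path at B3LYP-D3(BJ)/def2-SVP in the gas phase lies 3.8 kcal/mol under the calculated value.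

Do Si6-O9 and Si6-C1 change together or one after the other? Si6-O9 reaches half of its change at 54% of the stretch of the path in which the bonds change, and Si6-C1 reaches half of its change at 49% of that stretch. As to the sequence, the blind forecast that Si6-O9 would change before Si6-C1 along the path stays open: the calculation does not settle it. The forecast that the path would run in one stage holds: the path runs in one stage.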